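Structures come first, so I read the drawing: `F[C:3]([CH:4]=[CH2:6])=[CH2:1].FC[CH:7]=[O:2]>>FC[C@@H:7]1[CH2:1][C:3](F)=[CH:4][CH2:6][O:2]1`. Fluorine sits on C3. C3 is bonded directly to the methylene end C1. The other methylene end, C6, carries no group, and C4, between C3 and C6, carries a hydrogen. The partner is an aldehyde. Its carbon, C7, bears the fluoromethyl group, and its oxygen is O2. So fluorine stands next to one reacting carbon, C1, and the fluoromethyl group stands on another, C7.

Now I match the ends. C1-C7 forms. C6-O2 forms. The product has a ring of six atoms: O2, C6, C4, C3, C1 and C7. C3-C4 rises to a double bond. C1-C3 drops to a single bond. C4-C6 drops to a single bond. C7-O2 drops to a single bond. Fluorine stays on C3.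

As drawn, from left to right, this step is a hetero-Diels-Alder reaction of a diene with a heterodienophile.

I turn to the saddle point. The calculation located it, with the minima on both sides, at B3LYP-D3(BJ)/def2-SVP in the gas phase. At the saddle point the reacting atoms form a ring of six atoms, and the shape is endo. Every other level here is a single point on those structures. That leaves my open questions. How high is the barrier? What does the dispersion term do to it? What does each change of level do to it? What is the reaction energy at each level?

Energies are given in electronic energy at B3LYP-D3(BJ)/def2-SVP in the gas phase and a barrier is counted from the separated molecules, unless something else is named.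

I take the shifts before any barrier, and I start with the dispersion term by itself. At B3LYP-D3(BJ)/def2-SVP, in electronic energy, the D3(BJ) dispersion term lowers the barrier, counted from the separated molecules, by 6.9 kcal/mol. Next I change the basis set and leave the rest of the level alone. Set against B3LYP-D3(BJ)/def2-SVP, B3LYP-D3(BJ)/def2-TZVP//B3LYP-D3(BJ)/def2-SVP raises the barrier, counted from the separated molecules, by 4.3 kcal/mol; both barriers are in electronic energy in the gas phase. Now I change both the density functional and the basis set. Set against B3LYP-D3(BJ)/def2-SVP, M06-2X/6-311+G(d,p)//B3LYP-D3(BJ)/def2-SVP raises the barrier, counted from the separated molecules, by 4.5 kcal/mol; both barriers are in electronic energy in the gas phase. I go on to the remaining level, which has its own density functional and basis set. Set against B3LYP-D3(BJ)/def2-SVP, ωB97M-V/def2-TZVP//B3LYP-D3(BJ)/def2-SVP raises the barrier, counted from the separated molecules, by 5.8 kcal/mol; both barriers are in electronic energy in the gas phase.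

Those are the shifts. Now I write down the barriers themselves, in the same order of levels. One set of structures, the saddle point and the minima on both sides as optimised at B3LYP-D3(BJ)/def2-SVP, gives a barrier in electronic energy above the separated molecules in the gas phase of 15.1 kcal/mol at B3LYP-D3(BJ)/def2-SVP, 22.0 kcal/mol at B3LYP/def2-SVP, 19.4 kcal/mol at B3LYP-D3(BJ)/def2-TZVP, 19.6 kcal/mol at M06-2X/6-311+G(d,p) and 20.9 kcal/mol at ωB97M-V/def2-TZVP.

The two ends of the step are still open. I begin with the level of the optimised structures, where the step has a reaction energy that comes to -29.6 kcal/mol between the separate, relaxed molecules of the two sides, in electronic energy at B3LYP-D3(BJ)/def2-SVP in the gas phase. Next I take the entry for the dispersion term, and the calculation has a reaction energy that comes to -24.3 kcal/mol between the separate, relaxed molecules of the two sides, in electronic energy at B3LYP/def2-SVP//B3LYP-D3(BJ)/def2-SVP in the gas phase. The change of basis set brings a reaction energy that comes to -22.5 kcal/mol between the separate, relaxed molecules of the two sides, in electronic energy at B3LYP-D3(BJ)/def2-TZVP//B3LYP-D3(BJ)/def2-SVP in the gas phase. The following entry is a reaction energy that comes to -30.8 kcal/mol between the separate, relaxed molecules of the two sides, in electronic energy at M06-2X/6-311+G(d,p)//B3LYP-D3(BJ)/def2-SVP in the gas phase. I close the list with a reaction energy that comes to -29.5 kcal/mol between the separate, relaxed molecules of the two sides, in electronic energy at ωB97M-V/def2-TZVP//B3LYP-D3(BJ)/def2-SVP in the gas phase.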